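`O=[N+]([O-])c1cccc(S[C:9]([O:6][CH2:8][CH:5]=[CH2:1])=[S:3])c1>>O=[N+]([O-])c1cccc(S[C:9](=[O:6])[S:3][CH2:1][CH:5]=[CH2:8])c1`

`COC(=O)c1ccc(S[C:9]([O:6][CH2:8][CH:5]=[CH2:1])=[S:3])cc1>>COC(=O)c1ccc(S[C:9](=[O:6])[S:3][CH2:1][CH:5]=[CH2:8])cc1`

The two reactions drawn here belong to one class: read from left to right, each is a [3,3] rearrangement of an O-allylic thiono compound to the S-allylic thiolo compound, drawn as one step.

The single change between the two structures lies on the benzene ring: the 3-nitrophenyl member has a nitro group meta to the carbon bearing sulfur, and the 4-(methoxycarbonyl)phenyl member has a methyl ester group para to that carbon. In each reactant, C9 carries three substituents: O6 by a single bond, S3 by a double bond, and a further sulfur atom, unlabelled, by a single bond. That unlabelled sulfur is bonded to the benzene ring. O6 bears the allyl chain, in which the methylene carbon C8 is joined to O6 and to C5, and C5 is double-bonded to the terminal methylene carbon C1. In both reactions S3-C1 forms and O6-C8 breaks. C9-O6 rises to a double bond and S3-C9 drops to a single bond; C8-C5 rises to a double bond and C5-C1 drops to a single bond. At the transition state of each member, the reacting atoms S3, C9, O6, C8, C5 and C1 form a ring of six atoms, with a boat shape. In both members the changed group sits further off from the reacting atoms, on the benzene ring beyond the unlabelled sulfur, and none of its atoms is in a bond that forms or breaks. In each product, C9 bears O6 as a carbonyl oxygen, the unlabelled sulfur with its benzene ring, and S3 as a single-bonded sulfur carrying the allyl chain through C1, with the chain's double bond between C5 and C8.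

Each structure is the one optimised in the gas phase, with the solvent model added by a single-point calculation; no lower barrier is named where the two lie within 1.0 kcal/mol; the kind of energy and the level stay the same throughout: electronic energy, at B3LYP-D3(BJ)/def2-SVP; a barrier means, for both members, the height above the reactant at its lowest located minimum. In the gas phase the calculation gives 22.9 kcal/mol for the 3-nitrophenyl member and 25.7 kcal/mol for the 4-(methoxycarbonyl)phenyl member; the 3-nitrophenyl member's is the lower by 2.8 kcal/mol. The 3-nitrophenyl member's barrier stands at 22.1 kcal/mol and the 4-(methoxycarbonyl)phenyl member's at 24.5 kcal/mol in a conductor-like polarizable continuum model of toluene: the 3-nitrophenyl member has the lower barrier, by 2.4 kcal/mol. From the gas phase to the conductor-like model of toluene the 3-nitrophenyl member's barrier moves by -0.8 kcal/mol and the 4-(methoxycarbonyl)phenyl member's by -1.2 kcal/mol; the 4-(methoxycarbonyl)phenyl member's barrier less the 3-nitrophenyl member's makes a gap of +2.8 kcal/mol before the change and of +2.4 kcal/mol after, a move of 0.4 kcal/mol. Taking the counted pairs of the class together, 143 pairs of 121 reactions, by size, the median move is 0.9 kcal/mol for a barrier and 0.3 kcal/mol for a gap, and eight gaps of ten move by 0.7 kcal/mol or less; counted over the 79 pairs whose gap is called in the gas phase: the same order in the conductor-like model of toluene in 72, the other order in none, too close to call in 7; this pair is among those counted. Should a further pair of this class come up, the gap in the gas phase stands for the gap in the conductor-like model of toluene, give or take 0.7 kcal/mol in eight cases of ten; a single barrier is another matter: its median move, 0.9 kcal/mol, is at least twice the gap's, 0.3 kcal/mol; these numbers are on the change of medium alone, not on how true the continuum model is. The gap of this pair moves by 0.4 kcal/mol, which lies within the 0.7 kcal/mol that covers eight cases of ten; the pair's order holds: the 3-nitrophenyl member has the lower barrier in the gas phase and in the conductor-like model of toluene.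

How often such an estimate holds was counted on some computed cases of the class; for further cases it may hold less often.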